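Let us start with the two molecules on the board. On the left you have the alcohol `C[CH2:1][OH:3]`: C1 bears a methyl group, the oxygen O3 and two hydrogens, one of them named H1, and O3 carries H3. Beside it you have `C[C@@H](F)[CH:9]=[O:2]`: C9 carries one hydrogen and is doubly bonded to O2, and the carbon next to C9 bears a fluorine, a methyl group and a hydrogen. Here is the whole step as drawn, with the reacting atoms labelled: `C[CH2:1][OH:3].C[C@@H](F)[CH:9]=[O:2]>>C[CH:1]=[O:3].C[C@@H](F)[CH2:9][OH:2]`. The step drawn here, read from left to right, is an uncatalysed transfer of two hydrogens from an alcohol to a carbonyl group.

Now read the arrow with me. H1 is on carbon on both sides, on C1 at the left and on C9 at the right. H3 is on oxygen on both sides, on O3 at the left and on O2 at the right. So you count two bonds that form, H1-C9 and H3-O2, and two that break, H1-C1 and O3-H3. C1-O3 rises to a double bond and C9-O2 drops to a single bond. On the right you find `CC=O` and `C[C@@H](F)CO`, and the carbon bearing the fluorine keeps its fluorine and its methyl group.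

Those are the structures; what you still need is the path. For the numbers to come, the level is B3LYP-D3(BJ)/def2-SVP in the gas phase, the energies are given in electronic energy and a barrier is counted from the complex of the two partners, unless something else is named. The bond orders are of Wiberg's kind, in the IAO basis and the charges are IAO charges. The path has a single stage.

Put your eye on the two hydrogens, H1 and H3, and on the four bonds that touch them. Once 6% of the stretch of the path in which the bonds change lies behind, the electronic energy at B3LYP-D3(BJ)/def2-SVP in the gas phase has come to 12.7 kcal/mol above the complex of the two partners; H1-C9 measures 1.81 Å (bond order 0.07), H3-O2 measures 1.65 Å (0.10), H1-C1 measures 1.11 Å (0.86), O3-H3 measures 0.98 Å (0.77).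

Where does the transition state lie on the way of H1 from C1 to C9? The transition state lies at 50% of the stretch of the path in which the bonds change. How high is the barrier to moving H1 and H3? The calculation puts it at a 27.9 kcal/mol barrier above the complex of the two partners, in electronic energy at B3LYP-D3(BJ)/def2-SVP in the gas phase. Beside that stands a 32.8 kcal/mol barrier above the complex of the two partners, in electronic energy at ωB97M-V/def2-TZVP//B3LYP-D3(BJ)/def2-SVP in the gas phase. How much of their change in bond order have H1-C1, H1-C9, O3-H3 and H3-O2 made at the transition state? At the transition state the four forming and breaking bonds stand, on average, at 49% of their change in bond order; under 40% counts as early and over 60% as late, so it is central; the per cent of the stretch measures something else, the place on the way.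

Move on along the path and look again at H1 and H3, each with its two neighbours. Once 75% of the stretch of the path in which the bonds change lies behind, the electronic energy at B3LYP-D3(BJ)/def2-SVP in the gas phase has come to 15.3 kcal/mol above the complex of the two partners; H1-C9 measures 1.12 Å (bond order 0.81), H3-O2 measures 0.99 Å (0.71), H1-C1 measures 1.66 Å (0.12), O3-H3 measures 1.48 Å (0.16).

The path goes on beyond the point at 75% of that stretch: the energy there is still 19.0 kcal/mol above the minimum at the product end of the path. For the step you get a reaction energy of -3.7 kcal/mol between the minima at the two ends of the path, in electronic energy at B3LYP-D3(BJ)/def2-SVP in the gas phase.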